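`C[C:1](=O)[O:7]/[CH:9]=[C:3](/c1ccccn1)[C:5](C)=[O:2]>>C[C:1](=O)[O:2]/[C:5](C)=[C:3](/c1ccccn1)[CH:9]=[O:7]`

`C[C:1](=O)[O:7]/[CH:9]=[C:3](/CC#N)[C:5](C)=[O:2]>>C[C:1](=O)[O:2]/[C:5](C)=[C:3](/CC#N)[CH:9]=[O:7]`

Each of the two reactions drawn here, read from left to right, is a 1,5-shift of an acyl group between the two oxygens of an enol ester of a 1,3-dicarbonyl compound.

The single change between the two structures is the group on C3: the 2-pyridyl member carries a pyridine ring there, bonded through the ring carbon next to the ring nitrogen, and the cyanomethyl member carries a methylene carbon that bears a cyano group. In each reactant, C3 is doubly bonded to C9, a carbon with one hydrogen that also bears O7. O7 carries an acetyl group through its carbonyl carbon C1. C3 is also bonded to C5, the carbonyl carbon of a ketone, which bears a methyl group and the ketone oxygen O2. In both reactions the acetyl group passes from O7 to O2: O2-C1 forms and O7-C1 breaks. Along the chain between the two oxygens, C9-O7 rises to a double bond, C3-C9 drops to a single bond, C5-C3 rises to a double bond and O2-C5 drops to a single bond. The varied group thus stands on the middle atom of that chain, two bonds from O2 and two bonds from O7, on a carbon that changes the order of its bonds to C9 and C5 and keeps the same three neighbours. Each product has C1 on O2, a methyl-bearing C5 doubly bonded to C3, and an aldehyde made of C9 and O7.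

A gap is called only where it is larger than 1.0 kcal/mol; each structure is the one optimised in the gas phase, with the solvent model added by a single-point calculation; the two barriers have the same kind of zero: the reactant at its lowest located minimum; every barrier below is an electronic energy at B3LYP-D3(BJ)/def2-SVP.

The 2-pyridyl member comes to a barrier of 15.4 kcal/mol in the gas phase, the cyanomethyl member to one of 18.0 kcal/mol: the 2-pyridyl member has the lower barrier, by 2.6 kcal/mol.

The barriers in a conductor-like polarizable continuum model of acetonitrile are 16.0 kcal/mol for the 2-pyridyl member and 18.0 kcal/mol for the cyanomethyl member: the two lie 2.0 kcal/mol apart, and the 2-pyridyl member has the lower barrier.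

The change from the gas phase to the conductor-like model of acetonitrile moves the 2-pyridyl member's barrier by +0.6 kcal/mol and the cyanomethyl member's by 0.0 kcal/mol; taken as the cyanomethyl member's barrier less the 2-pyridyl member's, the gap is +2.6 kcal/mol in the gas phase and +2.0 kcal/mol in the conductor-like model of acetonitrile, a move of 0.6 kcal/mol.

Over 311 counted pairs, made of 235 reactions of this class, by size, the median move is 0.5 kcal/mol for a barrier and 0.3 kcal/mol for a gap, and eight gaps of ten move by 0.8 kcal/mol or less; the order that is called in the gas phase, in 175 pairs, stands in the conductor-like model of acetonitrile in 149, is turned round in none and is too close to call in 26; this pair is one of those counted.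

For a further pair of this class, the gap in the conductor-like model of acetonitrile is usually found within 0.8 kcal/mol of the gap in the gas phase; against a gap's 0.3 kcal/mol, a barrier's own median move is 0.5 kcal/mol: more, but not twice as much; none of these numbers says how accurate the continuum model is.

Worked on this pair: a move of 0.6 kcal/mol, within the allowance of 0.8 kcal/mol; and the order stands: the lower barrier is the 2-pyridyl member's in the gas phase and in the conductor-like model of acetonitrile.

How often such an estimate holds was counted on some computed cases of the class; for further cases it may hold less often.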